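One oxygen atom is the single change here. The trifluoromethoxy member uses the alkyne `C#CCOC(F)(F)F`, with that oxygen between the methylene and the fluorinated carbon; the trifluoromethyl member uses `C#CCC(F)(F)F`, where the methylene carries the fluorinated carbon directly. Both alkynes meet the same partner, `CC(C)=[S+][O-]`. For the trifluoromethoxy member the step is drawn as `C[C:5](C)=[S+:1][O-:9].FC(F)(F)OC[C:2]#[CH:7]>>C[C:5]1(C)[S:1][O:9][C:2](COC(F)(F)F)=[CH:7]1`. The trifluoromethyl member is drawn the same way, with its own side chain on C2.

Read the drawing as you would plan a synthesis. C5 bonds to the alkyne end, C7, and O9 bonds to the inner alkyne carbon, C2. C5-S1 drops to a single bond, and C2-C7 drops to a double bond. The product holds a ring of five atoms: C5, S1, O9, C2 and C7.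

Where does the change sit? It is on none of the atoms that gain a bond, but on an atom next to one: the methylene stands on C2, and the group stands on that methylene. What does one oxygen atom at that position do to the barrier? Does it reach the new bond at C2, or C5-C7 at the other end of the alkyne? Do the charges on the reacting atoms shift? Where does the step end?

Start with the barrier. For the energies, unless the sentence names something else, read every energy as electronic energy at ωB97M-V/def2-TZVP on geometries from B3LYP-D3(BJ)/def2-SVP in the gas phase and every barrier as measured from the separated molecules. From the trifluoromethyl member to the trifluoromethoxy member the barrier in electronic energy above the separated molecules at ωB97M-V/def2-TZVP//B3LYP-D3(BJ)/def2-SVP in the gas phase goes down by 1.5 kcal/mol, from 21.7 kcal/mol to 20.2 kcal/mol.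

Now for each member's transition state. By bond order is meant the Wiberg bond order in the IAO basis, by charge the IAO charge, at B3LYP-D3(BJ)/def2-SVP. C2 carries the side chain, and O9-C2 is the bond to look at on that end; then comes C5-C7 at the other end of the alkyne. How far has each of these bonds come in each member, and what charge sits on C5, O9, C7 and C2? Laid side by side, the two members are about the same in the share of its change in bond order that C5-C7 has made, the share of its change in bond order that O9-C2 has made, the charge on C5, the charge on O9, the charge on C7 and the charge on C2, all at the transition state. Along the path, the transition state is early in both members.

At the end of the step, with the ring closed, the reaction energy in electronic energy between the separate, relaxed molecules of the two sides at ωB97M-V/def2-TZVP//B3LYP-D3(BJ)/def2-SVP in the gas phase for the trifluoromethoxy member, -50.8 kcal/mol, is lower than that for the trifluoromethyl member, -49.5 kcal/mol. The two transition states can also be read with the method that gave their geometries: the barrier in electronic energy above the separated molecules at B3LYP-D3(BJ)/def2-SVP in the gas phase for the trifluoromethoxy member, 10.4 kcal/mol, is lower than that for the trifluoromethyl member, 12.3 kcal/mol.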